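`C[Si:6](C)(C)[C@@H:4]1[CH:9]=[CH:2][CH:1]=[C:7]1c1ccco1`

On the board we have a five-membered ring with a trimethylsilyl group on C4 and a furyl group on the neighbouring ring carbon C7: `C[Si:6](C)(C)[C@@H:4]1[CH:9]=[CH:2][CH:1]=[C:7]1c1ccco1>>C[Si:6](C)(C)[C@:7]1(c2ccco2)[CH:4]=[CH:9][CH:2]=[CH:1]1`. C4 is the one saturated carbon of the ring and still bears its hydrogen, while C7 carries the furyl group and shares a double bond with C1. Reading across the arrow, Si6-C4 breaks and Si6-C7 forms. In the ring, C4-C9 rises to a double bond, C1-C2 rises to a double bond, C7-C1 drops to a single bond and C2-C9 drops to a single bond.

The step drawn here, read from left to right, is a [1,5]-sigmatropic shift of a silyl group around a cyclopentadiene ring.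

The forecaster expected the silicon to bridge C4 and C7 in a symmetric transition state, using its low-lying empty orbitals and its long, polarizable bonds. It also reasoned that the furyl group at C7 should lower the barrier by delocalizing the partial charge there. The forecaster reasoned that moving the furyl group out of conjugation with the diene should cost stabilization. It judged that this loss should outweigh the gains and leave the step uphill.

Now we need energies on the board, so we fix the convention: the level is ωB97M-V/def2-TZVP//B3LYP-D3(BJ)/def2-SVP in the gas phase and the energies are given in electronic energy, unless something else is named; a barrier is counted from the reactant at its lowest located minimum. The calculation gives a 15.4 kcal/mol barrier in electronic energy above the reactant at its lowest located minimum at ωB97M-V/def2-TZVP//B3LYP-D3(BJ)/def2-SVP in the gas phase. As to the height of the saddle point, the blind forecast of 14.0 kcal/mol for the barrier in electronic energy above the reactant at its lowest located minimum at ωB97M-V/def2-TZVP//B3LYP-D3(BJ)/def2-SVP in the gas phase was 1.4 kcal/mol too low, which counts as a hit.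

Let us walk through the other kinds of energy. Zero-point energy is the vibrational energy that a molecule keeps even at absolute zero. With that term in place we arrive at a 15.3 kcal/mol barrier in electronic energy with zero-point energy above the reactant at its lowest located minimum at ωB97M-V/def2-TZVP//B3LYP-D3(BJ)/def2-SVP in the gas phase. Next on the board goes a 14.8 kcal/mol barrier in enthalpy above the reactant at its lowest located minimum at ωB97M-V/def2-TZVP//B3LYP-D3(BJ)/def2-SVP in the gas phase. Turning to free energy, we write down a 16.6 kcal/mol barrier in free energy (harmonic, 1 atm) above the reactant at its lowest located minimum at ωB97M-V/def2-TZVP//B3LYP-D3(BJ)/def2-SVP in the gas phase. Going from electronic energy to free energy (harmonic, 1 atm) at B3LYP-D3(BJ)/def2-SVP in the gas phase raises the barrier, counted from the reactant at its lowest located minimum, by 1.2 kcal/mol. Giving the low modes their own treatment, we come to a 16.1 kcal/mol barrier in free energy (low modes after Grimme, 1 atm) above the reactant at its lowest located minimum at ωB97M-V/def2-TZVP//B3LYP-D3(BJ)/def2-SVP in the gas phase. Changing the standard state, we write a 16.6 kcal/mol barrier in free energy (harmonic, 1 M) above the reactant at its lowest located minimum at ωB97M-V/def2-TZVP//B3LYP-D3(BJ)/def2-SVP in the gas phase. With both changes in place we have a 16.1 kcal/mol barrier in free energy (low modes after Grimme, 1 M) above the reactant at its lowest located minimum at ωB97M-V/def2-TZVP//B3LYP-D3(BJ)/def2-SVP in the gas phase.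

From where do we count? The minimum at the reactant end of the path is a starting point of its own. Counting from there, we read a 15.4 kcal/mol barrier in electronic energy above the minimum at the reactant end of the path at ωB97M-V/def2-TZVP//B3LYP-D3(BJ)/def2-SVP in the gas phase.

Now to where the step leads. We have a reaction energy in electronic energy between the minima at the two ends of the path at ωB97M-V/def2-TZVP//B3LYP-D3(BJ)/def2-SVP in the gas phase that comes to 5.3 kcal/mol. The step also carries a reaction energy in electronic energy between the separate, relaxed molecules of the two sides at ωB97M-V/def2-TZVP//B3LYP-D3(BJ)/def2-SVP in the gas phase that comes to 5.3 kcal/mol. The blind forecast of 3.0 kcal/mol for the reaction energy in electronic energy between the separate, relaxed molecules of the two sides at ωB97M-V/def2-TZVP//B3LYP-D3(BJ)/def2-SVP in the gas phase was 2.3 kcal/mol too low. We close with a reaction energy in electronic energy between the minima at the two ends of the path at B3LYP-D3(BJ)/def2-SVP in the gas phase that comes to 7.5 kcal/mol.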